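Two bonds have to be made in `C[N:5]=[N+:7]=[N-:6].COC(=O)OC[C:3]#[CH:4]>>COC(=O)OC[c:3]1[n:6][n:7][n:5](C)[cH:4]1`: N5-C4 and N6-C3. N5 carries the methyl group and N6 is the far end of the three-nitrogen chain. C4 is the alkyne carbon that bears hydrogen, and C3 bears the methylene group with the methyl carbonate. Once both new bonds exist, the chain and the two carbons form a ring of five atoms.

As drawn, from left to right, this step is a 1,3-dipolar cycloaddition of an azide to an alkyne.

How high is the barrier of this one saddle point, and which number deserves that name? Does the answer stay the same when the kind of energy, the method or the surroundings change?

The level is ωB97M-V/def2-TZVP//B3LYP-D3(BJ)/def2-SVP in the gas phase, the energies are given in electronic energy and a barrier is counted from the separated molecules, unless something else is named. For the bare climb, the calculation gives a 17.4 kcal/mol barrier above the separated molecules, in electronic energy at ωB97M-V/def2-TZVP//B3LYP-D3(BJ)/def2-SVP in the gas phase.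

What becomes of that number as terms are added to the energy? Zero-point energy comes in with an 18.2 kcal/mol barrier above the separated molecules, in electronic energy with zero-point energy at ωB97M-V/def2-TZVP//B3LYP-D3(BJ)/def2-SVP in the gas phase. Enthalpy places the saddle point at a 17.8 kcal/mol barrier above the separated molecules, in enthalpy at ωB97M-V/def2-TZVP//B3LYP-D3(BJ)/def2-SVP in the gas phase. Free energy then brings a 29.8 kcal/mol barrier above the separated molecules, in free energy (harmonic, 1 atm) at ωB97M-V/def2-TZVP//B3LYP-D3(BJ)/def2-SVP in the gas phase. A separate treatment of the low modes yields a 30.7 kcal/mol barrier above the separated molecules, in free energy (low modes after Grimme, 1 atm) at ωB97M-V/def2-TZVP//B3LYP-D3(BJ)/def2-SVP in the gas phase.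

For a dissolved species, the standard state is the reference concentration of unit molarity at which its free energy is quoted, in place of the unit pressure used for a gas. With this reference, the harmonic treatment yields a 27.9 kcal/mol barrier above the separated molecules, in free energy (harmonic, 1 M) at ωB97M-V/def2-TZVP//B3LYP-D3(BJ)/def2-SVP in the gas phase. The treatment of the low modes on the same reference yields a 28.8 kcal/mol barrier above the separated molecules, in free energy (low modes after Grimme, 1 M) at ωB97M-V/def2-TZVP//B3LYP-D3(BJ)/def2-SVP in the gas phase.

What happens when the structures stay fixed and only the method for the energy changes? Level after level on the same structures (the saddle point and the minima on both sides, from B3LYP-D3(BJ)/def2-SVP), the barrier in electronic energy above the separated molecules in the gas phase reads 12.0 kcal/mol at B3LYP-D3(BJ)/def2-SVP, 16.1 kcal/mol at B3LYP/6-31G(d), 15.6 kcal/mol at M06-2X/6-31G(d) and 17.4 kcal/mol at ωB97M-V/def2-TZVP. Two of these methods can be set directly beside the one that produced the geometries. For the first, with B3LYP-D3(BJ)/def2-SVP as the reference, B3LYP/6-31G(d)//B3LYP-D3(BJ)/def2-SVP gives a barrier, counted from the separated molecules, that is 4.1 kcal/mol higher, in electronic energy in the gas phase. For the second, with B3LYP-D3(BJ)/def2-SVP as the reference, M06-2X/6-31G(d)//B3LYP-D3(BJ)/def2-SVP gives a barrier, counted from the separated molecules, that is 3.6 kcal/mol higher, in electronic energy in the gas phase.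

What remains is the surrounding medium, taken up with three continuum treatments. In the first, going from the gas phase to a conductor-like polarizable continuum model of acetonitrile at B3LYP-D3(BJ)/def2-SVP, in electronic energy, raises the barrier, counted from the separated molecules, by 1.7 kcal/mol. In the second, going from the gas phase to the SMD (solvation model based on density) continuum model of acetonitrile at B3LYP-D3(BJ)/def2-SVP, in electronic energy, moves the barrier, counted from the separated molecules, by 0.6 kcal/mol: the two values count as about the same. In the third, going from the gas phase to the SMD (solvation model based on density) continuum model of toluene at B3LYP-D3(BJ)/def2-SVP, in electronic energy, moves the barrier, counted from the separated molecules, by 0.4 kcal/mol: the two values count as about the same.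

Where does the step lead, once the ring is closed?

The path has a reaction energy that comes to -71.9 kcal/mol between the minima at the two ends of the path, in electronic energy at B3LYP-D3(BJ)/def2-SVP in the gas phase.

The step has a reaction energy that comes to -74.3 kcal/mol between the minima at the two ends of the path, in electronic energy at ωB97M-V/def2-TZVP//B3LYP-D3(BJ)/def2-SVP in the gas phase.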